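The forecaster could see the structures, the bonds that change, the level and the medium; it could see no number of the calculation. The step as drawn is `O=[C:9]1[O:3][C@@H:8]2[CH:2]=[CH:5][C@@:4]1(F)[CH:11]=[C:7]2c1ncco1>>O=[C:9]=[O:3].F[c:4]1[cH:5][cH:2][cH:8][c:7](-c2ncco2)[cH:11]1`. The step drawn here, read from left to right, is a retro-Diels-Alder loss of carbon dioxide from the bicyclic adduct of a 2-pyrone and an alkyne.

The six-membered carbon ring of the reactant runs through C8, C2, C5, C4, C11 and C7, with double bonds drawn at C5-C2 and C11-C7. A bridge of two atoms spans C4 and C8. C9 is the carbonyl carbon of an ester group and is joined to C4, and O3 links C9 to C8. C4 carries the fluorine, C7 carries the oxazolyl group, and C2, C5, C8 and C11 each carry one hydrogen. Two bonds break as drawn, C4-C9 and C8-O3, and none is drawn as forming. The bridge leaves as carbon dioxide, and the remaining ring is a benzene ring with fluorine on C4 and the oxazolyl group on C7.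

The forecaster reasoned that the new benzene ring and the release of carbon dioxide would make the step strongly exothermic. It concluded that the saddle point should be early and resemble the reactant. The forecaster judged C8-O3 to be the weaker of the two bonds. It reasoned that the forming carbon dioxide should accommodate negative charge on oxygen well. It reasoned that C7 and its oxazolyl group should stabilise positive or radical character at C8, but was probably mistaken about the oxazolyl group, which would sit on the middle carbon of the allyl unit of C8, C7 and C11, where it cannot share that character by conjugation. The forecaster thought that the fluorine on C4 would disfavour positive character at that carbon. It expected both bonds to be stretched at the saddle point and C8-O3 to run ahead of C4-C9. The forecaster reasoned that the gain in the ring would lower the barrier. It thought that the fluorine and the oxazolyl group should slightly weaken the framework.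

The calculation begins at the reactant end of the path, where the optimised structure has C4-C9 at 1.56 Å at the reactant end of the path and C8-O3 at 1.47 Å. The path has a single stage, and its saddle point carries a single imaginary frequency of 639i cm-1. The geometry there has C4-C9 at 1.80 Å at the transition state. The forecast of 2.05 Å for C4-C9 is 0.25 Å longer than the calculated value. The carbon-oxygen bond of the bridge appears as C8-O3 at 1.88 Å. The forecast of 2.20 Å for C8-O3 is 0.32 Å longer than the calculated value. C4-C9 makes up 50% of the stretching of the two breaking bonds in the imaginary mode, and C8-O3 makes up 50% of the stretching of the two breaking bonds in the imaginary mode.

The next question is how much energy the step needs. For all that comes here, barriers are counted from the minimum at the reactant end of the path; unless something else is named they are given in electronic energy with zero-point energy, in the gas phase, at ωB97M-V/def2-TZVP//B3LYP-D3(BJ)/def2-SVP. The calculation gives a barrier of 17.3 kcal/mol in electronic energy with zero-point energy above the minimum at the reactant end of the path at ωB97M-V/def2-TZVP//B3LYP-D3(BJ)/def2-SVP in the gas phase. The blind forecast of 27.0 kcal/mol for the barrier in electronic energy with zero-point energy above the minimum at the reactant end of the path at ωB97M-V/def2-TZVP//B3LYP-D3(BJ)/def2-SVP in the gas phase lies 9.7 kcal/mol over the calculated value. The whole step comes with a -51.2 kcal/mol reaction energy in electronic energy with zero-point energy between the minima at the two ends of the path at ωB97M-V/def2-TZVP//B3LYP-D3(BJ)/def2-SVP in the gas phase.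

What remains is the state of the bonding at the saddle point. Bond orders are Wiberg bond orders in the IAO basis and charges are IAO charges, at B3LYP-D3(BJ)/def2-SVP. How far have the bonds of the ring moved? The two bonds drawn double in the reactant stand at C5-C2 with a bond order of 1.71 at the transition state and C11-C7 with a bond order of 1.61. On the C4 side of the ring the computed values are C4-C5 with a bond order of 1.09 and C4-C11 with a bond order of 1.10. On the C8 side they are C2-C8 with a bond order of 1.17 and C8-C7 with a bond order of 1.12. The departing fragment has O3-C9 with a bond order of 1.40. For the two bonds that break, the bond order of C4-C9 at the transition state, 0.57, is larger than that of C8-O3, 0.48. C4-C9 has made 33% of its change in bond order at the transition state, and C8-O3 has made 46% of its change in bond order. The two breaking bonds have made 40% of their change in bond order on average. The blind forecast that the transition state would be early holds: the saddle point is early.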